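Let us begin with what the forecaster has on the board: the two structures, the bonds that change, the level, the medium and the question asked, and not one number from the calculation. We write the reaction up as drawn: `C[Si](C)(C)[N:3]=[N+:7]=[N-:1].COCC[C:4]#[CH:8]>>COCC[c:4]1[n:1][n:7][n:3]([Si](C)(C)C)[cH:8]1`. As drawn, from left to right, this step is a 1,3-dipolar cycloaddition of an azide to an alkyne. Partner A is `C[Si](C)(C)[N:3]=[N+:7]=[N-:1]`, which bears N1, N3 and N7, and partner B is `[CH:8]#[C:4]CCOC`, which bears C4 and C8.

Let us read the drawing slowly before anyone reasons. In partner A a chain of three nitrogens runs from N3 through N7 to N1. N3 carries the trimethylsilyl group, N7 bears the formal positive charge and N1 the formal negative charge. In partner B the atoms C4 and C8 are joined by the triple bond. C8 is the terminal carbon with its hydrogen, and C4 carries a two-carbon chain that ends in a methoxy group. Two bonds form, N3-C8 and N1-C4. The product on the right has a five-membered ring of three nitrogens and two carbons, with the silyl group still on N3 and the chain still on C4.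

From here the forecaster goes on alone. The forecaster reasoned that neither partner would be strongly polarized. It expected wide frontier orbital gaps for that reason and some extra cost from the silyl group as N3 would approach C8, and it guessed a figure for the barrier from these. The forecaster argued that N3 would be the more nucleophilic end and that C8 would be the more electrophilic and less hindered end (probably mistaking the alkyne's polarity, since an alkyl chain usually makes the terminal carbon the more nucleophilic one). It therefore expected N3-C8 to be somewhat shorter than N1-C4 at the transition state. The forecaster judged that its barrier and a moderately exothermic reaction would make the transition state central.

We turn to the calculation. Here the path runs in one stage, through a saddle point with a single imaginary frequency of 452i cm-1. We start with the new bond at the silylated nitrogen. The optimised structure has N3-C8 at 2.14 Å at the transition state. The forecast of 2.15 Å for N3-C8 turned out 0.01 Å too long, which counts as a hit. On the other side of the azide we have N1-C4 at 2.17 Å. The forecast of 2.25 Å for N1-C4 turned out 0.08 Å too long, which counts as a hit. Read side by side, N3-C8 at the transition state, 2.14 Å, and N1-C4, 2.17 Å, are about the same. For scale, the finished bonds come to N3-C8 at 1.36 Å at the product end of the path and N1-C4 at 1.37 Å.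

Now the motion at the saddle point. Of the stretching of the two forming bonds in the imaginary mode, N3-C8 makes up 42%, and of the stretching of the two forming bonds in the imaginary mode, N1-C4 makes up 58%.

Lengths are one ruler, and we want a second one for the electrons, so let us fix the terms on the board. Here by bond order is meant the Wiberg bond order in the IAO basis, by charge the IAO charge, at B3LYP-D3(BJ)/def2-SVP. We take the charges atom by atom, with the start of the path beside the saddle point. The silylated nitrogen gives N3 with a charge of -0.52 e at the reactant end of the path and N3 with a charge of -0.43 e at the transition state. The terminal alkyne carbon gives C8 with a charge of -0.25 e at the reactant end of the path and C8 with a charge of -0.21 e at the transition state. The terminal nitrogen gives N1 with a charge of -0.25 e at the reactant end of the path and N1 with a charge of -0.19 e at the transition state. The substituted alkyne carbon gives C4 with a charge of -0.03 e at the reactant end of the path and C4 with a charge of -0.04 e at the transition state.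

Next we ask what the bonds themselves look like at the saddle point. The new bonds appear as N3-C8 with a bond order of 0.31 and N1-C4 with a bond order of 0.31. Of the bonds the two molecules bring along, we have N3-N7 with a bond order of 1.49, N7-N1 with a bond order of 2.10 and C8-C4 with a bond order of 2.51. How much of the whole change does that amount to? N3-C8 has covered 25% of the way to its product bond order, and N1-C4 has covered 23% of the way to its product bond order. On average the two forming bonds stand at 24% of their change in bond order, with a synchronicity of 0.97 at the transition state. N3-C8 and N1-C4 are about equally far along at the transition state, and along the path N3-C8 and N1-C4 change together. The blind forecast that the transition state would be central does not hold: the transition state is early.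

That leaves the energies, and we settle the convention on the board: energies are given in electronic energy at ωB97M-V/def2-TZVP//B3LYP-D3(BJ)/def2-SVP in the gas phase and a barrier is counted from the complex of the two partners, unless something else is named. What does it cost to bend the two molecules into the shapes they have at the saddle point? The electronic distortion energy of partner B at B3LYP-D3(BJ)/def2-SVP in the gas phase, 10.3 kcal/mol, is smaller than that of partner A, 21.1 kcal/mol. Once bent, the two meet with an electronic interaction energy of -12.6 kcal/mol between the two distorted partners at the transition state at B3LYP-D3(BJ)/def2-SVP in the gas phase. Across the whole step the calculation has a -62.9 kcal/mol reaction energy between the minima at the two ends of the path, in electronic energy at ωB97M-V/def2-TZVP//B3LYP-D3(BJ)/def2-SVP in the gas phase. For the climb itself we begin with a barrier that comes to 18.7 kcal/mol above the separated molecules, in electronic energy at B3LYP-D3(BJ)/def2-SVP in the gas phase. The figure we have been working toward is a barrier that comes to 26.6 kcal/mol above the complex of the two partners, in electronic energy at ωB97M-V/def2-TZVP//B3LYP-D3(BJ)/def2-SVP in the gas phase. The blind forecast of 25.0 kcal/mol for the barrier in electronic energy above the complex of the two partners at ωB97M-V/def2-TZVP//B3LYP-D3(BJ)/def2-SVP in the gas phase turned out 1.6 kcal/mol too low, which counts as a hit.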